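Let us put the starting ether on the board, `O=[N+]([O-])[c:3]1cc[c:1]([O:11][CH2:7][CH:8]=[CH2:4])[cH:2][cH:6]1`, and stand at the reactant end of the path with every bond as drawn. An allyl group hangs from the ring through O11. C7 is the methylene carbon on oxygen, C8 is the middle carbon, C4 is the terminal methylene end. On the ring, C1 carries O11, C2 is its neighbour, then come C6 and C3, and C3 bears the nitro group.

On the other side of the board we draw the product, `O=[N+]([O-])[C:3]1=[CH:6][C@@H:2]([CH2:4][CH:8]=[CH2:7])[C:1](=[O:11])C=C1`. Reading one drawing against the other, C2-C4 forms and O11-C7 breaks. C1-O11 rises to a double bond, so the ring now holds a ketone. C7-C8 rises to a double bond and C8-C4 drops to a single bond, so the allyl group has turned end for end. C2 becomes a saturated carbon with the allyl chain on it.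

We count the atoms that take part: O11, C7, C8, C4, C2, C1. That makes a ring of six atoms at the transition state, and the calculation finds it in a boat shape.

What is open? Where along the path does the top lie? How high is it? And what is the sequence of the bond to oxygen and the new carbon-carbon bond?

We fix our terms once: by bond order is meant the Wiberg bond order in the IAO basis, by charge the IAO charge. For the energies, the level is B3LYP-D3(BJ)/def2-SVP in the gas phase and the energies are given in electronic energy, unless something else is named; a barrier is counted from the minimum at the reactant end of the path.

Where does the top lie? According to the calculation, the transition state lies at 57% of the stretch of the path in which the bonds change.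

We walk along the path and stop there, with our eyes on the two ends of the allyl group, C7 next to O11 and C4 next to C2. The calculation gives that at 57% of the stretch of the path in which the bonds change the electronic energy at B3LYP-D3(BJ)/def2-SVP in the gas phase is 38.3 kcal/mol above the minimum at the reactant end of the path, with C2-C4 at 2.26 Å (bond order 0.34), O11-C7 at 2.25 Å (0.22).

As the height of the climb the calculation gives a barrier of 38.3 kcal/mol in electronic energy above the minimum at the reactant end of the path at B3LYP-D3(BJ)/def2-SVP in the gas phase. With the second functional on the same geometry it gives a barrier of 45.1 kcal/mol in electronic energy above the minimum at the reactant end of the path at ωB97M-V/def2-TZVP//B3LYP-D3(BJ)/def2-SVP in the gas phase.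

What about the sequence of the two bonds? According to the calculation, along the path C2-C4 lags behind O11-C7.

We walk on toward the product end and look at the same two contacts once again, and at the energy that goes with them. The calculation gives that at 98% of the stretch of the path in which the bonds change the electronic energy at B3LYP-D3(BJ)/def2-SVP in the gas phase is 25.9 kcal/mol above the minimum at the reactant end of the path, with C2-C4 at 1.69 Å (bond order 0.85), O11-C7 at 2.58 Å (0.02).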